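`c1ccc(/[CH:8]=[CH:4]/[CH2:1][SiH3:3])cc1>>c1ccc([C@H:8]([SiH3:3])[CH:4]=[CH2:1])cc1`

`Cl/[CH:8]=[CH:4]/[CH2:1][SiH3:3]>>Cl[C@@H:8]([SiH3:3])[CH:4]=[CH2:1]`

Each of the two reactions drawn here, read from left to right, is a 1,3-silyl shift of an allylsilane.

What stays the same is the three-carbon chain and the silyl group that it carries. In the phenyl member and the chloro member alike, the silicon atom Si3 bears three hydrogens and is bonded to the methylene carbon C1. C1 is bonded to C4, and C4 is joined to C8 by a double bond. C4 and C8 each bear one hydrogen. Both reactions are drawn with the same bond changes: the new bond Si3-C8 forms, Si3-C1 breaks, C1-C4 rises to a double bond, and C4-C8 drops to a single bond.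

The one group that is changed stands on C8: a phenyl ring, attached through one ring carbon, in the phenyl member, and a chlorine atom in the chloro member. It therefore sits directly on an atom that gains a bond, and C1, the atom that gives up silicon, lies two bonds away from C8. The products are `[CH2:1]=[CH:4][C@@H:8]([SiH3:3])c1ccccc1` and `[CH2:1]=[CH:4][C@H:8]([SiH3:3])Cl`, each an isomer of its reactant. In each, C1 is a terminal methylene carbon, and C8 holds four different substituents: Si3, hydrogen, C4 and the changed group.

One set of geometries, from B3LYP-D3(BJ)/def2-SVP, serves both kinds of energy, and the harmonic frequencies come from there too; the numbers compared are barriers at B3LYP-D3(BJ)/def2-SVP in the gas phase; the two barriers have the same kind of zero: the reactant at its lowest located minimum; a gap is called only where it is larger than 1.0 kcal/mol; a free energy here means 298.15 K and an ideal gas at 1 atm for every molecule. The phenyl member's barrier stands at 48.2 kcal/mol and the chloro member's at 52.1 kcal/mol in electronic energy: the two lie 3.9 kcal/mol apart, and the phenyl member has the lower barrier. The phenyl member comes to a barrier of 48.4 kcal/mol in free energy, the chloro member to one of 52.1 kcal/mol; the phenyl member's is the lower by 3.7 kcal/mol. From electronic energy to free energy the phenyl member's barrier moves by +0.2 kcal/mol and the chloro member's by 0.0 kcal/mol; the chloro member's barrier less the phenyl member's makes a gap of +3.9 kcal/mol before the change and of +3.7 kcal/mol after, a move of 0.2 kcal/mol. Among 245 counted pairs that 186 reactions of the class form, a barrier's move has a median size of 0.4 kcal/mol, a gap's move one of 0.3 kcal/mol, and eight of ten gaps move by no more than 0.6 kcal/mol; the order that is called in electronic energy, in 158 pairs, stands in free energy in 145, is turned round in none and is too close to call in 13; this pair is among those counted. Where a further pair of the class comes in, the gap in electronic energy carries over to free energy as it is, within 0.6 kcal/mol in eight cases of ten; a barrier by itself moves by 0.4 kcal/mol in the median, more than a gap (0.3 kcal/mol) but less than twice as far; none of these numbers says how accurate the harmonic treatment is. Here the gap moves by 0.2 kcal/mol, which is within the allowance of 0.6 kcal/mol; the order of the two holds, with the phenyl member the lower in electronic energy as in free energy.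

How often such an estimate holds was counted on some computed cases of the class; for further cases it may hold less often.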